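Look first at what sits on the reacting atoms. In `CC(=O)N=[C:3]=[S:6]` the acetyl group stands on the nitrogen next to C3, and C3 carries S6 by a double bond. In `[CH2:7]=[N+:4]=[N-:1]` C7 is a methylene end bonded to N4, and N1 stands at the other end of the chain. Now set the two side by side: `[CH2:7]=[N+:4]=[N-:1].CC(=O)N=[C:3]=[S:6]>>CC(=O)/N=[C:3]1\[N:1]=[N:4][CH2:7][S:6]1`. What has to change? Two bonds form, C7-S6 and N1-C3. C7-N4 drops to a single bond, and so does S6-C3. The product holds a ring of five atoms, and the nitrogen with the acetyl group stays outside that ring, on a double bond to C3.

As drawn, from left to right, this step is a 1,3-dipolar cycloaddition of a diazo compound to an isothiocyanate.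

This way round at the carbon-sulfur double bond is computed here as a rival to the others; whether partners of these two kinds take it in an experiment is not said here.

What would a forecaster say from the structures alone? From the structures one would expect C3 to be the electrophilic site, with the acetyl group pulling density away from it. The forecaster reasoned that the carbon-sulfur pi bond was weak and polarizable, and it expected a low barrier. The acetyl group should bring that barrier down further. The forecaster argued that two pi bonds would be traded for two new sigma bonds, and it expected a strongly exothermic step.

So how high is the climb? Fix the ground first: what follows is electronic energy at ωB97M-V/def2-TZVP on geometries from B3LYP-D3(BJ)/def2-SVP in the gas phase wherever nothing else is named, with each barrier counted from the separated molecules. For the saddle point the calculation gives a barrier of 21.3 kcal/mol in electronic energy above the separated molecules at ωB97M-V/def2-TZVP//B3LYP-D3(BJ)/def2-SVP in the gas phase. The blind forecast of 10.0 kcal/mol for the barrier in electronic energy above the separated molecules at ωB97M-V/def2-TZVP//B3LYP-D3(BJ)/def2-SVP in the gas phase lies 11.3 kcal/mol under the calculated value.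

Now walk through the kinds of energy, starting from that bare electronic value. What do you get once zero-point energy comes in? You get a barrier of 22.8 kcal/mol in electronic energy with zero-point energy above the separated molecules at ωB97M-V/def2-TZVP//B3LYP-D3(BJ)/def2-SVP in the gas phase. Next comes a barrier of 22.0 kcal/mol in enthalpy above the separated molecules at ωB97M-V/def2-TZVP//B3LYP-D3(BJ)/def2-SVP in the gas phase. Free energy brings a barrier of 34.1 kcal/mol in free energy (harmonic, 1 atm) above the separated molecules at ωB97M-V/def2-TZVP//B3LYP-D3(BJ)/def2-SVP in the gas phase. Treat the low modes differently and you read a barrier of 34.6 kcal/mol in free energy (low modes after Grimme, 1 atm) above the separated molecules at ωB97M-V/def2-TZVP//B3LYP-D3(BJ)/def2-SVP in the gas phase.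

And what is a standard state? The standard state of a free energy names the concentration at which every molecule is counted, and for dissolved molecules that is a fixed molarity. Switch to that standard state and you find a barrier of 32.3 kcal/mol in free energy (harmonic, 1 M) above the separated molecules at ωB97M-V/def2-TZVP//B3LYP-D3(BJ)/def2-SVP in the gas phase. With the low modes treated as before, you have a barrier of 32.7 kcal/mol in free energy (low modes after Grimme, 1 M) above the separated molecules at ωB97M-V/def2-TZVP//B3LYP-D3(BJ)/def2-SVP in the gas phase.

And the method itself? Keeping the structures of the saddle point and of the minima on both sides as B3LYP-D3(BJ)/def2-SVP gave them, the barrier in electronic energy above the separated molecules in the gas phase is 19.1 kcal/mol at B3LYP-D3(BJ)/def2-SVP, 20.4 kcal/mol at B3LYP-D3(BJ)/def2-TZVP, 24.0 kcal/mol at ωB97X-D/def2-TZVP and 21.3 kcal/mol at ωB97M-V/def2-TZVP. Take the two shifts one at a time. Set against B3LYP-D3(BJ)/def2-SVP, B3LYP-D3(BJ)/def2-TZVP//B3LYP-D3(BJ)/def2-SVP raises the barrier, counted from the separated molecules, by 1.3 kcal/mol, both in electronic energy in the gas phase. Set against B3LYP-D3(BJ)/def2-SVP, ωB97X-D/def2-TZVP//B3LYP-D3(BJ)/def2-SVP raises the barrier, counted from the separated molecules, by 4.9 kcal/mol, both in electronic energy in the gas phase.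

Where does the step lead? The path ends on a reaction energy of -16.3 kcal/mol in electronic energy between the minima at the two ends of the path at ωB97M-V/def2-TZVP//B3LYP-D3(BJ)/def2-SVP in the gas phase. You also find a reaction energy of -6.8 kcal/mol in electronic energy between the minima at the two ends of the path at B3LYP-D3(BJ)/def2-SVP in the gas phase. The same step shows a reaction energy of -20.6 kcal/mol in electronic energy between the separate, relaxed molecules of the two sides at ωB97M-V/def2-TZVP//B3LYP-D3(BJ)/def2-SVP in the gas phase. The blind forecast of -35.0 kcal/mol for the reaction energy in electronic energy between the separate, relaxed molecules of the two sides at ωB97M-V/def2-TZVP//B3LYP-D3(BJ)/def2-SVP in the gas phase lies 14.4 kcal/mol under the calculated value.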